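`CO[B:6](OC)[CH2:2][C:5](c1ccco1)=[O:4]`

How high is the barrier of this boron compound's step, and what margin should I keep on a further step like it?

Start with the groups on the reacting atoms, two methoxy groups on the boron B6 and a furan ring on the carbonyl carbon C5, as drawn in this reaction: `CO[B:6](OC)[CH2:2][C:5](c1ccco1)=[O:4]>>CO[B:6](OC)[O:4][C:5](c1ccco1)=[CH2:2]`.

As drawn, from left to right, this step is a 1,3-shift of boron from carbon to oxygen in an alpha-boryl ketone.

Take the reactant atom by atom. B6 has three bonds, two to the methoxy oxygens and one to the methylene carbon C2. C2 bears two hydrogens and is joined to C5. C5 holds a double bond to the oxygen O4, and its remaining bond goes to the furan ring, at the ring carbon next to the ring oxygen. O4 is bonded to C5 alone. The chain runs B6, C2, C5, O4, with boron and oxygen at its two ends.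

In the step, B6-C2 breaks and the new bond B6-O4 forms. C2-C5 rises to a double bond, which leaves C2 a methylene end. C5-O4 drops to a single bond, which leaves O4 bridging C5 and B6, with three oxygens now on boron.

Harmonic frequencies, geometries and energies all come from B3LYP-D3(BJ)/def2-SVP, gas phase; both barriers are heights above the reactant at its lowest located minimum; throughout this class one molecule passes through the saddle point.

Vibrations keep half a quantum each even at absolute zero: the zero-point energy; its change on the way to the saddle point goes into the barrier.

-1.8 kcal/mol: that is the correction of this step, whose barrier is 27.0 kcal/mol in electronic energy and 25.2 kcal/mol with zero-point energy.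

Four in five of 88 counted steps of the class show a correction from -2.0 kcal/mol to -0.1 kcal/mol, median -1.4 kcal/mol; this step's correction lies inside that range.

Taking 1.4 kcal/mol off the electronic barrier of each of these steps gave the one with zero-point energy to within 1.3 kcal/mol in at least four cases in five: the margin to keep.

Here: 27.0 kcal/mol less 1.4 kcal/mol leaves 25.6 kcal/mol, against 25.2 kcal/mol computed: 0.4 kcal/mol apart, inside the margin.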